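On seeing `c1c(N2C[C@H](CNC(=O)C)OC2=O)cc(F)c(N2CCN(CC2)C(c2on[c:2]([Cl:3])c2)=O)c1.C[S-:6]>>c1c(F)c(N2CCN(C(c3on[c:2](c3)[S:6]C)=O)CC2)ccc1N1C(O[C@@H](CNC(=O)C)C1)=O.[Cl-:3]`, the forecaster thought of the chlorine-bearing ring carbon C2 as the target of a soft anion. The step is an attack by an anionic nucleophile at an aromatic carbon that carries a halogen. Two bonds change at this carbon: C2-S6 forms and C2-Cl3 breaks. The acetamide side chain, the oxazolidinone, the fluorinated benzene ring and the piperazine are drawn alike on both sides.

The forecaster reasoned that the ring nitrogen beside C2 could accept negative charge. It reasoned that the carboxamide on the far side of the ring would help to spread that charge. It judged this activation to be real yet limited for a five-membered ring with one carbonyl substituent. The forecaster expected at most a shallow adduct, with bond making and bond breaking occurring together at one transition state. In that structure C2-S6 should stand clearly beyond a normal carbon-sulfur single bond. C2-Cl3 should be stretched well past its normal value, as charge would begin to move onto chlorine.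

The forecaster reasoned that the anion would begin stabilised by contacts with polarised hydrogens, and that this binding would be partly given up. It thought that the ring would also lose aromatic character at the saddle point, and that both effects should raise the barrier. It expected the ring's electron deficiency to lower the barrier. The forecaster concluded with one committed figure for the barrier.

Energies and coordinates are those of OrbMol v2 (a neural network potential). Values are gas-phase electronic energy, counted from the complex of the two partners.

The carbon-chlorine bond of the substrate appears as C2-Cl3 at 1.71 Å at the path's reactant end. The saddle point itself has a C2-S6 distance of 2.08 Å at the saddle. The guess of 2.22 Å for C2-S6 ended up 0.14 Å too long. The leaving chlorine stands with C2-Cl3 of length 1.85 Å at the saddle point. The guess of 2.05 Å for C2-Cl3 was 0.20 Å too long.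

The charges and the Wiberg bond orders come from GFN2-xTB. On that measure the saddle point shows C2-S6 with a bond order of 0.59 in the transition structure beside C2-Cl3 with a bond order of 0.83. The new bond appears in its finished form as C2-S6 at 1.75 Å at the end of the path.

For the step as a whole the computation finds a reaction energy that comes to -47.0 kcal/mol from one end of the path to the other, where the products stay together as one complex. Last comes the height of the step, a barrier that comes to 11.9 kcal/mol. The blind guess of 17.0 kcal/mol for the barrier proved 5.1 kcal/mol too high. Just one starting conformer and arrangement of the partners was followed. The potential aims to copy ωB97M-V/def2-TZVPD. A correction fitted to DFT on similar steps lowered the energy of the saddle point by three tenths of a kcal/mol.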